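On the left of `Fc1cc(F)cc([CH2:4][OH:8])c1.COC[N:6]=[CH2:1]>>Fc1cc(F)cc([CH:4]=[O:8])c1.COC[NH:6][CH3:1]`, C4 carries the oxygen O8, the hydrogen H4 and a benzene ring with two fluorine atoms, and O8 carries H8. In the imine partner, C1 is a methylene end double-bonded to N6, and N6 bears a methoxymethyl group. Neither fluorine stands on a reacting atom. The step drawn here, read from left to right, is an uncatalysed transfer of two hydrogens from an alcohol to an imine. Reading the two sides against each other, H4 passes from C4 to C1 and H8 passes from O8 to N6. H4-C4 and O8-H8 break; H4-C1 and H8-N6 form. C4-O8 rises to a double bond, which gives the aldehyde, and C1-N6 drops to a single bond, which gives the amine. The saddle point of this transfer and the minima on both sides were optimised at B3LYP-D3(BJ)/def2-SVP in the gas phase. How high is the barrier to the transfer, and what is the energy of the step as a whole? What value does each further level assign to these quantities, and how far does it stand from the value at the level of the geometry? Unless something else is named, an energy here is an electronic energy at B3LYP-D3(BJ)/def2-SVP in the gas phase and a barrier is counted from the separated molecules. The optimised saddle point gives a 13.6 kcal/mol barrier in electronic energy above the separated molecules at B3LYP-D3(BJ)/def2-SVP in the gas phase. The step as a whole comes with a -14.4 kcal/mol reaction energy in electronic energy between the separate, relaxed molecules of the two sides at B3LYP-D3(BJ)/def2-SVP in the gas phase. Two further levels enter as single points on the optimised structures, each taken in turn. The first of these single points gives the saddle point a 25.4 kcal/mol barrier in electronic energy above the separated molecules at ωB97M-V/def2-TZVP//B3LYP-D3(BJ)/def2-SVP in the gas phase. For the step as a whole, the calculation has a -11.7 kcal/mol reaction energy in electronic energy between the separate, relaxed molecules of the two sides at ωB97M-V/def2-TZVP//B3LYP-D3(BJ)/def2-SVP in the gas phase. In electronic energy in the gas phase, the change from B3LYP-D3(BJ)/def2-SVP to ωB97M-V/def2-TZVP//B3LYP-D3(BJ)/def2-SVP raises the barrier, counted from the separated molecules, by 11.8 kcal/mol. The second single point gives the saddle point a 23.7 kcal/mol barrier in electronic energy above the separated molecules at ωB97X-D/def2-TZVP//B3LYP-D3(BJ)/def2-SVP in the gas phase. The overall step now comes with a -13.0 kcal/mol reaction energy in electronic energy between the separate, relaxed molecules of the two sides at ωB97X-D/def2-TZVP//B3LYP-D3(BJ)/def2-SVP in the gas phase. In electronic energy in the gas phase, the change from B3LYP-D3(BJ)/def2-SVP to ωB97X-D/def2-TZVP//B3LYP-D3(BJ)/def2-SVP raises the barrier, counted from the separated molecules, by 10.1 kcal/mol.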